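`CC(C)(C)/[CH:9]=[CH:1]/[O:4][CH2:6][C:2]#[CH:5]>>CC(C)(C)[C@H:9]([CH:5]=[C:2]=[CH2:6])[CH:1]=[O:4]`

`CCOC(=O)/[CH:9]=[CH:1]/[O:4][CH2:6][C:2]#[CH:5]>>CCOC(=O)[C@H:9]([CH:5]=[C:2]=[CH2:6])[CH:1]=[O:4]`

Read from left to right, both reactions drawn here are of one class: each is a propargyl Claisen-type [3,3]-sigmatropic rearrangement to an allene.

The tert-butyl member and the ethoxycarbonyl member share one skeleton, a propargyl vinyl ether. Oxygen O4 links the alkene carbon C1 to the methylene carbon C6, and C6 is joined through C2 to the terminal alkyne carbon C5. Counting along the molecule gives a chain of six atoms, C9, C1, O4, C6, C2 and C5, with the alkene C9-C1 at one end and the alkyne C2-C5 at the other. In both reactions the new bond C9-C5 forms between the two ends of that chain, and O4-C6 breaks in the middle of it. C9-C1 drops to a single bond, and C1-O4 rises to a double bond. The triple bond C2-C5 becomes a double bond, and C6-C2 rises to a double bond. One group differs, and it sits on C9, an atom that gains a bond: a tert-butyl group in the tert-butyl member, an ethoxycarbonyl group in the ethoxycarbonyl member. Each product is an aldehyde, with C1 as the carbonyl carbon and O4 as its oxygen. C9 becomes a stereocentre carrying one hydrogen, the aldehyde carbon, the varied group and the allene, whose atoms run C5, C2, C6, with C6 as the methylene end.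

Two barriers that lie 1.0 kcal/mol or less apart count as too close to call; a barrier means, for both members, the height above the reactant at its lowest located minimum; every barrier below is an electronic energy in the gas phase; the energies at both levels rest on the geometries optimised at B3LYP-D3(BJ)/def2-SVP.

For the tert-butyl member the barrier at B3LYP-D3(BJ)/def2-SVP is 28.0 kcal/mol, for the ethoxycarbonyl member it is 30.2 kcal/mol; between the two lies a gap of 2.2 kcal/mol, the tert-butyl member being the lower.

At B3LYP-D3(BJ)/def2-TZVP one finds a barrier of 27.0 kcal/mol for the tert-butyl member and of 29.0 kcal/mol for the ethoxycarbonyl member: the tert-butyl member has the lower one, by 2.0 kcal/mol.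

Going from B3LYP-D3(BJ)/def2-SVP to B3LYP-D3(BJ)/def2-TZVP, the barrier of the tert-butyl member moves by -1.0 kcal/mol, that of the ethoxycarbonyl member by -1.2 kcal/mol; the gap between the two, counted as the ethoxycarbonyl member's barrier less the tert-butyl member's, changes from +2.2 kcal/mol to +2.0 kcal/mol, by 0.2 kcal/mol.

For the 79 pairs counted in this class, which 54 reactions make up, by size, the median move is 1.2 kcal/mol for a barrier and 0.3 kcal/mol for a gap, and eight gaps of ten move by 0.4 kcal/mol or less; where the gap is called at B3LYP-D3(BJ)/def2-SVP, in 64 pairs, the order holds at B3LYP-D3(BJ)/def2-TZVP in 64, turns in none and is too close to call in none; this pair is among those counted.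

As for a further pair of this class, carry the gap over from B3LYP-D3(BJ)/def2-SVP to B3LYP-D3(BJ)/def2-TZVP unchanged and allow 0.4 kcal/mol, which covers eight cases of ten; the barriers themselves move at least twice as far: 1.2 kcal/mol in the median against 0.3 kcal/mol; these numbers leave aside how near either level comes to the truth.

This pair's gap moves by 0.2 kcal/mol, within the 0.4 kcal/mol that eight of ten keep; the pair's order holds: the tert-butyl member has the lower barrier at B3LYP-D3(BJ)/def2-SVP and at B3LYP-D3(BJ)/def2-TZVP.

How often such an estimate holds was counted on some computed cases of the class; for further cases it may hold less often.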